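`N#Cc1cccc([C:3]#[N+:5][O-:9])c1.C[C:1]#[C:2]Br`

Look at the two molecules as drawn. In the first, C3 carries a benzene ring with a cyano group in the meta position. C3 is triply bonded to N5, which bears a positive formal charge, and N5 is joined to O9, which bears a negative one. In the second, C1 carries a methyl group, C2 carries a bromine atom, and a triple bond joins C1 to C2. Here is the step: `N#Cc1cccc([C:3]#[N+:5][O-:9])c1.C[C:1]#[C:2]Br>>C[c:1]1[c:3](-c2cccc(C#N)c2)[n:5][o:9][c:2]1Br`.

The step drawn here, read from left to right, is a 1,3-dipolar cycloaddition of a nitrile oxide to an alkyne.

Which bonds are new? Two bonds form: C3-C1, next to the methyl group, and O9-C2, on the carbon with the bromine. At the saddle point the reacting atoms form a ring of five atoms. That saddle point and the minima on both sides were optimised at B3LYP-D3(BJ)/def2-SVP in gas phase. Three questions stay open. How high is the barrier? What is the reaction energy? How far do these numbers differ from level to level?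

One convention comes into play here: unless something else is named, barriers are counted from the separated molecules and given in electronic energy, in the gas phase, at B3LYP-D3(BJ)/def2-SVP. At the level of the geometries, the calculation arrives at a barrier of 14.4 kcal/mol in electronic energy above the separated molecules at B3LYP-D3(BJ)/def2-SVP in the gas phase. Now you keep those structures and compute a single point at another level. The first of these yields a barrier of 21.9 kcal/mol in electronic energy above the separated molecules at B3LYP/def2-SVP//B3LYP-D3(BJ)/def2-SVP in the gas phase. And the second? It brings a barrier of 15.0 kcal/mol in electronic energy above the separated molecules at PBE0-D3(BJ)/def2-SVP//B3LYP-D3(BJ)/def2-SVP in the gas phase.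

Now turn to the reaction energies, in the same order. The level of the geometries has a reaction energy that comes to -81.4 kcal/mol in electronic energy between the separate, relaxed molecules of the two sides at B3LYP-D3(BJ)/def2-SVP in the gas phase. The first single-point level has a reaction energy that comes to -73.5 kcal/mol in electronic energy between the separate, relaxed molecules of the two sides at B3LYP/def2-SVP//B3LYP-D3(BJ)/def2-SVP in the gas phase. The second brings a reaction energy that comes to -88.4 kcal/mol in electronic energy between the separate, relaxed molecules of the two sides at PBE0-D3(BJ)/def2-SVP//B3LYP-D3(BJ)/def2-SVP in the gas phase.

What separates each barrier from the one at the level of the geometries? Take the single-point levels in turn. Going from B3LYP-D3(BJ)/def2-SVP to B3LYP/def2-SVP//B3LYP-D3(BJ)/def2-SVP, in electronic energy in the gas phase, raises the barrier, counted from the separated molecules, by 7.5 kcal/mol. For the second one, going from B3LYP-D3(BJ)/def2-SVP to PBE0-D3(BJ)/def2-SVP//B3LYP-D3(BJ)/def2-SVP, in electronic energy in the gas phase, moves the barrier, counted from the separated molecules, by 0.6 kcal/mol: the two values count as about the same.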